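Question: for the fragmentation `C[CH2:5][CH:6](N)[NH:3][C:8](=O)C#N>>[H]/[N:3]=[CH:6]\N.C[CH2:5][C:8](=O)C#N`, how high is the barrier, how long are the two changing carbon-carbon bonds at the saddle point, and where along the path does the saddle point lie?

The forecaster could see the drawn structures, the list of bonds that change, the level of theory and the medium. It could see no energy, no length and no bond order. What the drawing shows is this. In the reactant `C[CH2:5][CH:6](N)[NH:3][C:8](=O)C#N` the methylene carbon C5 of the ethyl group is bonded to C6, which also carries an amino group and the amide nitrogen N3. N3 in turn is bonded to the carbonyl carbon C8, and C8 carries a cyano group. In the step C6-C5 breaks, N3-C8 breaks and C5-C8 forms. The fragments are `[H]/[N:3]=[CH:6]\N` and `C[CH2:5][C:8](=O)C#N`. In the first of them C6-N3 rises to a double bond. The reacting atoms C5, C6, N3 and C8 form a ring of four atoms at the transition state.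

From these structures the forecaster reasoned that an alkyl group migrating across a four-centre array would be electronically disfavoured. It argued that the migrating carbon would have to bridge two centres that are not conjugated, and that a saturated ethyl group would have no orbital able to bind both partners. The amino group on C6 was expected to ease the release of C5. The cyano group on C8 was expected to make that carbon a tolerable acceptor for the incoming alkyl group. The forecaster judged that this help would count for little against the cost of stretching an unactivated carbon-carbon bond, and that this cost would fix the barrier. On geometry, the forecaster assumed that the shift would be fairly synchronous. The breaking bond should then be stretched beyond its usual length, and the forming bond should be of like length or somewhat beyond it. With making and breaking pictured as equally advanced, the forecaster concluded that the saddle point would be central.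

Now the calculation, starting with geometry. The breaking carbon-carbon bond begins with C6-C5 measuring 1.54 Å at the reactant end of the path. The optimised saddle point has C6-C5 measuring 2.45 Å at the transition state. On this length, the forecast of 2.10 Å for C6-C5 is 0.35 Å shorter than the calculated value. The new carbon-carbon bond is found with C5-C8 measuring 2.13 Å, on its way to C5-C8 measuring 1.50 Å at the product end of the path. The blind forecast of 2.20 Å for C5-C8 at the transition state is 0.07 Å longer than the calculated value and counts as a hit. The amide bond goes from N3-C8 measuring 1.35 Å at the reactant end of the path to N3-C8 measuring 1.49 Å at the transition state.

How far has each bond come? A word on terms: by bond order is meant the Wiberg bond order in the IAO basis, by charge the IAO charge, at B3LYP-D3(BJ)/def2-SVP. For the breaking carbon-carbon bond, C6-C5 has made 77% of its change in bond order at the transition state. For the forming one, C5-C8 has made 38% of its change in bond order, and for the amide bond, N3-C8 has made 32% of its change in bond order. As for the sequence, along the path C6-C5 changes before N3-C8, and the path runs in two stages through a single transition state, with no minimum between them. The spread among the bonds is expressed by a synchronicity of 0.72 at the transition state. The shift is thus less synchronous than the forecaster assumed, with the breaking of C6-C5 further advanced than the making of C5-C8. The charges tell where the electrons of the ethyl group's old bond stand: the calculation has -0.24 e on C5 at the reactant end of the path and -0.38 e on C5 at the transition state. Its former partner carries 0.10 e on C6 at the reactant end of the path and 0.19 e on C6 at the transition state. Across the set, on average the three forming and breaking bonds stand at 49% of their change in bond order. Concerning the place of the saddle point on the path, the blind forecast that the transition state would be central holds: this is a central transition state.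

Last comes the energy. The convention is as follows: unless something else is named, an energy here is an electronic energy at M06-2X/def2-TZVP on geometries from B3LYP-D3(BJ)/def2-SVP in the gas phase, and a barrier is counted from the minimum at the reactant end of the path. The two fragments lie at a 14.5 kcal/mol reaction energy in electronic energy between the minima at the two ends of the path at M06-2X/def2-TZVP//B3LYP-D3(BJ)/def2-SVP in the gas phase. For the climb itself, keeping the structures of the saddle point and of the minima on both sides as B3LYP-D3(BJ)/def2-SVP gave them, the barrier in electronic energy above the minimum at the reactant end of the path in the gas phase is 76.3 kcal/mol at B3LYP-D3(BJ)/def2-SVP, 80.8 kcal/mol at ωB97M-V/def2-TZVP and 80.6 kcal/mol at M06-2X/def2-TZVP. Regarding the height, the blind forecast of 58.0 kcal/mol for the barrier in electronic energy above the minimum at the reactant end of the path at M06-2X/def2-TZVP//B3LYP-D3(BJ)/def2-SVP in the gas phase lies 22.6 kcal/mol under the calculated value.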